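What the forecaster could see here was a drawing and the bonds that change, with no energy, length or charge from the calculation in view. The drawing is this: `C[N-:1][N+:4]#[C:6]C(F)(F)F.C[Si](C)(C)O[CH:2]=[CH2:3]>>C[Si](C)(C)O[C@@H:2]1[N:1](C)[N:4]=[C:6](C(F)(F)F)[CH2:3]1`. The step drawn here, read from left to right, is a 1,3-dipolar cycloaddition of a nitrile imine to an alkene. Partner A is `C[N-:1][N+:4]#[C:6]C(F)(F)F`, which bears N1, N4 and C6, and partner B is `[CH2:3]=[CH:2]O[Si](C)(C)C`, which bears C2 and C3.

Start with what the structures show. N1 carries a methyl group and a formal negative charge. N4 is the middle atom of the chain, with a formal positive charge, and it is triple-bonded to C6, which carries a trifluoromethyl group. On the other molecule, C2 carries an oxygen with a trimethylsilyl group on it, and C3 is the bare methylene end of the double bond. Two new bonds must form, C6-C3 and N1-C2, and nothing is drawn as breaking. In the product, C6-N4 is drawn as a double bond and C3-C2 as a single bond. The atoms N1, N4, C6, C3 and C2 make up a five-membered ring.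

The forecaster reasoned that the siloxy group on C2 would push electron density onto C3 and make it the nucleophilic end of the alkene. It reasoned that the trifluoromethyl group should pull density from C6 and make it the electrophilic end of the dipole. The methyl-bearing N1 was expected to stay comparatively electron-rich. The forecaster concluded that C3 should attack C6, and that N1-C2 should lag on the mistaken premise that it joins the two electron-rich ends, when the alkene's electron-rich end is C3, not C2. Each of these two bonds was given its own expected length at the transition state. The forecaster argued that this matched pairing should give strong orbital overlap and trim the barrier for a cycloaddition. It pictured a strongly exothermic ring closure too. The forecaster inferred from these two points that the transition state should be early on the path.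

Now the optimised saddle point, taking the carbon-carbon bond as the opening question. That bond stands at C6-C3 at 2.31 Å at the transition state, against C6-C3 at 1.51 Å at the product end of the path. The blind forecast of 2.15 Å for C6-C3 at the transition state came out 0.16 Å too short. The nitrogen-carbon bond comes next, with N1-C2 at 2.78 Å, against N1-C2 at 1.47 Å at the product end of the path. The blind forecast of 2.55 Å for N1-C2 at the transition state came out 0.23 Å too short.

How far have these bonds come at the saddle point? The charges are IAO charges and the bond orders are of Wiberg's kind, in the IAO basis, at B3LYP-D3(BJ)/def2-SVP. The bond order of C6-C3 at the transition state, 0.23, is larger than that of N1-C2, 0.10. In terms of progress, C6-C3 has covered 23% of the way to its product bond order at the transition state, and N1-C2 has covered 10% of the way to its product bond order. The two forming bonds have made 16% of their change in bond order on average. The blind forecast that the transition state would be early holds: the transition state is early. The bonds already present in the partners stand at a C6-N4 bond order of 1.94 at the transition state, a C3-C2 bond order of 1.64 and an N1-N4 bond order of 1.56. Along the path the bonds change in one stage, and along the path C6-C3 changes before N1-C2.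

The remaining question is the height of the climb. Unless the sentence names something else, read every energy as electronic energy at ωB97M-V/def2-TZVP on geometries from B3LYP-D3(BJ)/def2-SVP in the gas phase and every barrier as measured from the separated molecules. Look at the orbitals that meet: the calculation places the HOMO of partner B at -6.3 eV at B3LYP-D3(BJ)/def2-SVP and the LUMO of partner A at -1.5 eV at B3LYP-D3(BJ)/def2-SVP. The gap from the HOMO of partner A to the LUMO of partner B at B3LYP-D3(BJ)/def2-SVP, 7.8 eV, is larger than the gap from the HOMO of partner B to the LUMO of partner A at B3LYP-D3(BJ)/def2-SVP, 4.8 eV. Reaching the saddle point costs each molecule some distortion. The electronic distortion energy of partner B at B3LYP-D3(BJ)/def2-SVP in the gas phase, 3.2 kcal/mol, is smaller than that of partner A, 10.1 kcal/mol. Set against that cost stands an electronic interaction energy of -15.5 kcal/mol between the two distorted partners at the transition state at B3LYP-D3(BJ)/def2-SVP in the gas phase. The ring closure as a whole comes with a reaction energy that comes to -77.0 kcal/mol between the separate, relaxed molecules of the two sides, in electronic energy at ωB97M-V/def2-TZVP//B3LYP-D3(BJ)/def2-SVP in the gas phase. As for the climb itself, the barrier in electronic energy above the separated molecules in the gas phase, always with the saddle point and the minima on both sides as optimised at B3LYP-D3(BJ)/def2-SVP, comes to 2.2 kcal/mol at M06-2X/6-31G(d), 6.3 kcal/mol at ωB97X-D/def2-TZVP and 5.3 kcal/mol at ωB97M-V/def2-TZVP. The blind forecast of 6.5 kcal/mol for the barrier in electronic energy above the separated molecules at ωB97M-V/def2-TZVP//B3LYP-D3(BJ)/def2-SVP in the gas phase came out 1.2 kcal/mol too high, which counts as a hit.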